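I begin with the drawn structures. The hydrogen member is `o1[cH:5][cH:7][c:2](=[O:1])[nH:6]1`, a ring of five atoms. The hydroxy member is `O[c:7]1[cH:5]o[nH:6][c:2]1=[O:1]`, with the same ring. The one change is the group on C7: a hydrogen in one, a hydroxy group in the other.

Where does C7 sit? I read the products, `O1[C@@H:5]([CH:7]=[C:2]=[O:1])[NH:6]1` and `O[C:7]([CH:5]1O[NH:6]1)=[C:2]=[O:1]`. N6-C5 forms. N6-C2 breaks. C7 is bonded to both C5 and C2. The varied group therefore stands next to two atoms that gain or give up a bond to N6, one on each side of it. The reacting atoms N6, C5, C7 and C2 make a ring of four atoms at the saddle point.

What does the hydroxy group do to the barrier? What does it do to the two bonds of N6, and to the charges on its neighbours?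

I need energies now, and I fix the convention: the level is B3LYP-D3/TZVP in the gas phase and the energies are given in electronic energy, unless something else is named; a barrier is counted from the reactant as the data set optimised it on its own. The energies are the RGD1 data set's own, at B3LYP-D3/TZVP; the set assigned each saddle point to its reaction with a trained classifier and reports no path followed from any of them at a DFT level; bond orders and charges are ours, at B3LYP-D3(BJ)/def2-SVP on the data set's geometries.

I take the barrier as my first question: from the hydrogen member to the hydroxy member the barrier in electronic energy at B3LYP-D3/TZVP in the gas phase (above the reactant as the data set optimised it on its own) goes up by 4.3 kcal/mol, from 81.9 kcal/mol to 86.2 kcal/mol.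

Next I look at where each step comes out, and the calculation says that the reaction energy in electronic energy at B3LYP-D3/TZVP in the gas phase (between the molecules of the two sides, each as the data set optimised it on its own) for the hydroxy member, 44.5 kcal/mol, is higher than that for the hydrogen member, 38.6 kcal/mol.

Now the saddle points. I fix the meaning of my words: the charges are IAO charges and the bond orders are of Wiberg's kind, in the IAO basis, at B3LYP-D3(BJ)/def2-SVP on the data set's geometries. On position, the transition state is central in both members.

C7 touches both C5 and C2. The bonds to ask about are N6-C5 and N6-C2. In the computed bond orders, at the transition state of the hydrogen member, N6-C5 and N6-C2 are about equally far along. For the two members, the two members are about the same in the share of its change in bond order that N6-C5 has made and the share of its change in bond order that N6-C2 has made, all at the transition state.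

That leaves the charges. I take the atoms bonded to C7, one at a time. On the carbon that takes up N6, the charge on C5 at the transition state of the hydrogen member, 0.25 e, is more positive than that at the transition state of the hydroxy member, 0.22 e. On the carbon that gives up N6, the charge on C2 at the transition state of the hydrogen member, 0.44 e, is more positive than that at the transition state of the hydroxy member, 0.39 e. For N6 itself I note a charge of -0.25 e on N6 at the transition state of the hydrogen member and a charge of -0.23 e on N6 at the transition state of the hydroxy member.

Which charge on C2 goes with which barrier in this pair?

In this pair the lower barrier in electronic energy at B3LYP-D3/TZVP in the gas phase goes with the more positive charge on C2 at the transition state.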